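Which bonds have to be broken, and which made, in `CO[C@@:7]12[CH:9]=[CH:8][C@@H:3]([CH2:6][CH2:5]1)[C:11](C#N)=[CH:4]2>>CO[c:7]1[cH:9][cH:8][cH:3][c:11](C#N)[cH:4]1.[CH2:6]=[CH2:5]`? As drawn, from left to right, this step is a retro-Diels-Alder loss of an alkene from a bicyclooctadiene to an arene. C7-C5 and C3-C6 break, and no bond forms between atoms that stand apart in the reactant. The reactant `CO[C@@:7]12[CH:9]=[CH:8][C@@H:3]([CH2:6][CH2:5]1)[C:11](C#N)=[CH:4]2` has C7 and C3 as its bridgeheads, joined by three two-carbon bridges: C9 and C8, C4 and C11, C5 and C6. Each broken bond joins a bridgehead to one end of the saturated bridge, C7 to C5 and C3 to C6. That bridge carries two hydrogens on each carbon, and C6-C5 rises to a double bond in ethene, `C=C`. C7 bears the methoxy group and C11 the cyano group, while C3, C4, C8 and C9 each bear one hydrogen. The other product, `CO[c:7]1[cH:9][cH:8][cH:3][c:11](C#N)[cH:4]1`, is a six-membered arene ring running C7, C9, C8, C3, C11, C4, with the methoxy and cyano groups meta to each other and C4 between them. C7-C9, C7-C4, C8-C3 and C3-C11 are single bonds in the reactant and gain double-bond character in that ring. C9-C8 and C11-C4, the two double bonds of the reactant, are ring bonds of the arene in the product. All energies are electronic energies in the gas phase; both levels are run on one set of geometries, from B3LYP-D3(BJ)/def2-SVP; each reaction energy is taken between the separate, relaxed molecules of the two sides. The reaction energy of this step is -3.4 kcal/mol at M06-2X/def2-TZVP, -0.1 kcal/mol at ωB97M-V/def2-TZVP; the shift is +3.3 kcal/mol. In this class, with 174 steps counted, shifts run from +2.9 kcal/mol to +3.8 kcal/mol in eight cases of ten, with a median of +3.3 kcal/mol; this step is among those counted and lies inside that span. On a further step of the class, add 3.3 kcal/mol to the value at M06-2X/def2-TZVP, and the result estimates that step's reaction energy at ωB97M-V/def2-TZVP, give or take 0.5 kcal/mol (how far that span reaches from its median); what the margin covers is the shift's spread among the counted steps, not the error of either level. On this step -3.4 kcal/mol plus 3.3 kcal/mol gives -0.1 kcal/mol, which is the value computed at ωB97M-V/def2-TZVP to the tenth; if the 3.3 kcal/mol is left out, the gap comes to 3.3 kcal/mol.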